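Let me set down what the forecaster could see and what stayed hidden. It had the two structures, the list of bonds that change, the method and the medium. It had no energy, no length, no charge from any calculation.

I start with the drawing. The reactant is `[H]/N=[CH:9]\[NH:8]/[N:7]=[C:4](/C)N`. C9 is bonded to N8, N8 is bonded to N7, and N7 is doubly bonded to C4. The product is `[H]/N=[CH:9]\[N:7]([C:4](C)=[NH2+])[NH-:8]`. Now C9 is attached to N7. N8 keeps one hydrogen and carries a formal negative charge. The amino nitrogen on C4 is now doubly bonded to it and carries a formal positive charge, while N7-C4 drops to a single bond. C9-N7 forms. N8-C9 breaks. C9, N8 and N7 are the three reacting atoms, so the carbon moves from one nitrogen to its neighbour.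

Next, the forecaster's reasoning. The forecaster pictured C9 bridging N8 and N7 at the saddle point. It reasoned that N7 would have to give up its double-bond character to C4. It reasoned that N8 would be left with a negative charge and with nothing but the adjacent nitrogen to support it. The forecaster argued that separated charges should be costly without a surrounding medium, so the product should lie well above the reactant. From that the forecaster inferred a transition state that should look like the product. The barrier was therefore expected to be large. For the geometry, the forecaster reasoned that both partial bonds to C9 should be stretched, and that the forming bond should be the shorter one.

Now I go to the calculation, beginning with geometry. The reacting atoms form a ring of three atoms at the saddle point. The optimised saddle point has C9-N7 measuring 1.57 Å at the transition state. The forecast of 1.70 Å for C9-N7 came out 0.13 Å too long, which counts as a hit. For reference, the same contact ends as C9-N7 measuring 1.44 Å at the product end of the path.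

I turn to the bond that is given up. It starts as N8-C9 measuring 1.39 Å at the reactant end of the path. At the top of the path I find N8-C9 measuring 1.76 Å at the transition state. On this second distance, the forecast of 1.85 Å for N8-C9 came out 0.09 Å too long, which counts as a hit.

How far along are the bonds? A convention is needed here: charges are IAO charges and bond orders are Wiberg bond orders in the IAO basis, at B3LYP-D3(BJ)/def2-SVP. In these terms, C9-N7 stands at 69% of its change in bond order at the transition state, and N8-C9 stands at 55% of its change in bond order. On average the two forming and breaking bonds stand at 62% of their change in bond order. As for where the saddle point sits along the path, the blind forecast that the transition state would be late holds: the transition state is late.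

What is left is the height. I fix the terms once: unless something else is named, an energy here is an electronic energy at ωB97M-V/def2-TZVP on geometries from B3LYP-D3(BJ)/def2-SVP in the gas phase, and a barrier is counted from the minimum at the reactant end of the path. The two ends of the path are separated by a 41.8 kcal/mol reaction energy in electronic energy between the minima at the two ends of the path at ωB97M-V/def2-TZVP//B3LYP-D3(BJ)/def2-SVP in the gas phase. The climb itself comes out as a 67.2 kcal/mol barrier in electronic energy above the minimum at the reactant end of the path at ωB97M-V/def2-TZVP//B3LYP-D3(BJ)/def2-SVP in the gas phase. Against that number, the blind forecast of 52.0 kcal/mol for the barrier in electronic energy above the minimum at the reactant end of the path at ωB97M-V/def2-TZVP//B3LYP-D3(BJ)/def2-SVP in the gas phase came out 15.2 kcal/mol too low.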